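I begin with what the forecaster had in front of it. It saw the structures and the bonds that change. It saw no number of the calculation, neither a length nor an energy. I read the same drawing now. Here is the step as drawn: `O=[S@:6]1[O:9][CH2:8][CH:5]=[CH:3][C@@H:4]1c1ccccc1Cl>>O=[S:6]=[O:9].Clc1ccccc1/[CH:4]=[CH:3]/[CH:5]=[CH2:8]`. As drawn, from left to right, this step is a retro-hetero-Diels-Alder loss of sulfur dioxide from a sultine to a diene.

I walk round the ring. S6 carries the exocyclic oxygen and is joined to O9 and C4. O9 is joined to C8, a methylene carbon. C8 is joined to C5, C5 is double-bonded to C3, and C3 is joined to C4. That makes a ring of six atoms. C4 bears the ortho-chlorophenyl group. Two bonds break: C4-S6 and C8-O9. C4-C3 rises to a double bond. C5-C8 rises to a double bond. C3-C5 drops to a single bond. O9-S6 rises to a double bond. Sulfur dioxide leaves.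

Those are the drawn facts. Now the forecaster's thinking. The forecaster reasoned that the two breaking bonds would be very different. It thought C4-S6 long and weak to begin with. It reasoned that the aryl group on C4 would stabilise the radical-like or cation-like character developing there. It judged C8-O9 short and strong, on an unsubstituted methylene. It expected a markedly asynchronous transition state. It expected C4-S6 to be stretched far and C8-O9 to be stretched much less. It reasoned that the aryl group should lower the barrier somewhat by stabilising the nascent diene. It thought the ortho chlorine would limit that gain. The forecaster expected one bond to stay fairly intact. It judged the transition state central overall. It guessed a figure for each of the two lengths and for the barrier.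

I commit to an order: geometry, then energy, then the look of the saddle point. In the calculation the saddle point carries a single imaginary frequency of 405i cm-1. The path has a single stage.

Then the sulfur end of the ring. The path runs from C4-S6 at 1.95 Å at the reactant end of the path to C4-S6 at 2.40 Å at the transition state. The forecast of 2.60 Å for C4-S6 was 0.20 Å too long.

The oxygen end comes next. Here the path runs from C8-O9 at 1.45 Å at the reactant end of the path to C8-O9 at 1.91 Å at the transition state. The forecast of 2.05 Å for C8-O9 was 0.14 Å too long, which counts as a hit.

With the geometry done I need a height. Energies are given in electronic energy at ωB97M-V/def2-TZVP//B3LYP-D3(BJ)/def2-SVP in the gas phase, unless something else is named, and a barrier is counted from the reactant at its lowest located minimum. The climb is what I want. Keeping the structures of the saddle point and of the minima on both sides as B3LYP-D3(BJ)/def2-SVP gave them, the barrier in electronic energy above the reactant at its lowest located minimum in the gas phase is 20.2 kcal/mol at B3LYP-D3(BJ)/def2-SVP, 28.0 kcal/mol at M06-2X/6-311+G(d,p), 26.0 kcal/mol at M06-2X/def2-TZVP, 26.3 kcal/mol at PBE0-D3(BJ)/def2-SVP and 26.2 kcal/mol at ωB97M-V/def2-TZVP. The blind forecast of 30.0 kcal/mol for the barrier in electronic energy above the reactant at its lowest located minimum at ωB97M-V/def2-TZVP//B3LYP-D3(BJ)/def2-SVP in the gas phase was 3.8 kcal/mol too high.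

I test a continuum medium once. Going from the gas phase to the SMD (solvation model based on density) continuum model of acetonitrile at B3LYP-D3(BJ)/def2-SVP, in electronic energy, moves the barrier, counted from the reactant at its lowest located minimum, by 0.2 kcal/mol, which counts as about the same. A second medium gets the same test. Going from the gas phase to the SMD (solvation model based on density) continuum model of toluene at B3LYP-D3(BJ)/def2-SVP, in electronic energy, moves the barrier, counted from the reactant at its lowest located minimum, by 0.1 kcal/mol, which counts as about the same. Past the saddle point I look at the two ends of the step, and there I find a reaction energy in electronic energy between the separate, relaxed molecules of the two sides at ωB97M-V/def2-TZVP//B3LYP-D3(BJ)/def2-SVP in the gas phase that comes to 7.5 kcal/mol.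

My final question: what does the saddle point look like? By bond order is meant the Wiberg bond order in the IAO basis, by charge the IAO charge, at B3LYP-D3(BJ)/def2-SVP. The bond order of C4-S6 at the transition state, 0.34, is smaller than that of C8-O9, 0.44. Along the carbon chain I find a bond order of 1.37 for C4-C3 at the transition state, a bond order of 1.37 for C5-C8 and a bond order of 1.46 for C3-C5. Toward sulfur, the ring oxygen has a bond order of 1.11 for O9-S6. I follow the charge on that oxygen and find O9 with a charge of -0.55 e at the reactant end of the path and O9 with a charge of -0.65 e at the transition state. On sulfur I find S6 with a charge of 1.23 e at the reactant end of the path and S6 with a charge of 1.22 e at the transition state. The imaginary mode divides its motion too. C4-S6 makes up 14% of the stretching of the two breaking bonds in the imaginary mode, and C8-O9 makes up 86% of the stretching of the two breaking bonds in the imaginary mode.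

How far have the bonds come? C4-S6 stands at 57% of its change in bond order at the transition state, and C8-O9 stands at 52% of its change in bond order. On average the two breaking bonds stand at 55% of their change in bond order. C4-S6 and C8-O9 are about equally far along at the transition state. By both bond lengthening and bond order, that is less asynchronous than the forecaster expected. The blind forecast that the transition state would be central holds: this is a central transition state.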